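How high is the barrier of the step `Cc1ccc(-[c:7]2[n:1][n:3][n:8](C)[n:5]2)cc1>>Cc1ccc([C:7]#[N+:5][N-:8]C)cc1.[N:1]#[N:3]`, and what does its transition state look like?

The forecaster could see the structures, the bonds that change, the level and the medium; it could see no number of the calculation. As drawn, from left to right, this step is a loss of dinitrogen from a 2,5-disubstituted tetrazole to a nitrile imine. The ring of `Cc1ccc(-[c:7]2[n:1][n:3][n:8](C)[n:5]2)cc1` has five atoms. Read around it, C7 is joined to N1, N1 to N3, N3 to N8, N8 to N5 and N5 back to C7. C7 carries the tolyl group and N8 carries the methyl group. The bonds C7-N1 and N8-N3 break in this step. N1 and N3 leave as `N#N`, and C7, N5 and N8 remain in `C[N-:8][N+:5]#[C:7]c1ccc(C)cc1`. That product is drawn with a triple bond between C7 and N5, a positive charge on N5 and a negative charge on N8.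

The forecaster reasoned that the ring was strongly stabilized and that the nitrile imine was a high-energy dipole. It expected the barrier to come from the cost of breaking the delocalized ring. The tolyl group on C7 should ease that cost by spreading the developing dipole. The forecaster expected C7-N1 to be the more stretched of the two breaking bonds because it thought the aryl carbon could stabilize partial charge. It reasoned that a carbon-nitrogen bond would be intrinsically longer and weaker than a nitrogen-nitrogen bond, but it was mistaken about the strength: as single bonds, carbon-nitrogen is normally the stronger of the two. It pictured both bonds as partly broken at the transition state, and it concluded that this point would be central.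

For the energies, barriers are counted from the minimum at the reactant end of the path; unless something else is named they are given in free energy (low modes after Grimme, 1 M), in the gas phase, at ωB97M-V/def2-TZVP//B3LYP-D3(BJ)/def2-SVP. The path runs in one stage. Across the whole step the calculation has a reaction energy in free energy (low modes after Grimme, 1 M) between the minima at the two ends of the path at ωB97M-V/def2-TZVP//B3LYP-D3(BJ)/def2-SVP in the gas phase that comes to 18.8 kcal/mol. The climb to the transition state comes out as a 46.7 kcal/mol barrier in free energy (low modes after Grimme, 1 M) above the minimum at the reactant end of the path at ωB97M-V/def2-TZVP//B3LYP-D3(BJ)/def2-SVP in the gas phase. The blind forecast of 40.0 kcal/mol for the barrier in free energy (low modes after Grimme, 1 M) above the minimum at the reactant end of the path at ωB97M-V/def2-TZVP//B3LYP-D3(BJ)/def2-SVP in the gas phase lies 6.7 kcal/mol under the calculated value.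

The geometry of the two breaking bonds is the next part of the answer. The calculation places C7-N1 at 1.36 Å at the reactant end of the path and C7-N1 at 1.83 Å at the transition state. The forecast of 2.05 Å for C7-N1 is 0.22 Å longer than the calculated value. The same two structures hold N8-N3 at 1.33 Å at the reactant end of the path and N8-N3 at 2.14 Å at the transition state. The forecast of 1.90 Å for N8-N3 is 0.24 Å shorter than the calculated value. The forecast that C7-N1 would be the more stretched bond does not hold: N8-N3 has lengthened more.

Motion at the saddle point is the next matter. The structure there has a single imaginary frequency of 409i cm-1. Within that mode, C7-N1 makes up 78% of the stretching of the two breaking bonds in the imaginary mode, and N8-N3 makes up 22% of the stretching of the two breaking bonds in the imaginary mode.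

What remains is the bonding along the path. By bond order is meant the Wiberg bond order in the IAO basis, by charge the IAO charge, at B3LYP-D3(BJ)/def2-SVP. The computed structures have a charge of 0.15 e on N8 at the reactant end of the path and a charge of -0.17 e on N8 at the transition state. The leaving unit has a charge of -0.22 e on N1 at the reactant end of the path and a charge of -0.07 e on N1 at the transition state. The two breaking bonds show a bond order of 0.50 for C7-N1 and a bond order of 0.34 for N8-N3. The same point has a bond order of 1.86 for C7-N5 and a bond order of 2.51 for N3-N1. C7-N1 has covered 63% of the way to its product bond order, and N8-N3 has covered 74% of the way to its product bond order. On average the two breaking bonds stand at 69% of their change in bond order. The blind forecast that the transition state would be central does not hold: this is a late transition state.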